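One bond has to be made and one has to be broken in `C/[N:4]=[CH:3]/[C:7](C)(C)[C:6]#N>>C[N:4]([C:6]#N)[CH:3]=[C:7](C)C`: N4-C6 is the new bond, and C7-C6 is lost. Steps of two public data sets, computed anew, with the same pattern of forming, breaking and order-changing bonds between the same elements make up its class. The reactant is an open-chain imine that also carries a cyano group. Its carbon-nitrogen double bond joins N4 to C3. Beyond that double bond, N4 bears a methyl group and nothing else. C3 bears one hydrogen and is joined by a single bond to C7. C7 is a quaternary carbon: its four neighbours are C3, C6 and two methyl groups. C6 is the carbon of the cyano group, and its triple bond to the terminal nitrogen stands unchanged on both sides of the arrow. C7 and N4 are linked through C3, two bonds apart, and N4 and C6 are unbonded in the reactant. Neither structure contains a ring as drawn, and neither bears a formal charge. Reactant and product are isomers, with no atom gained or lost. The cyano group changes its point of attachment, from the quaternary carbon C7 to the imine nitrogen N4. C7-C3 rises to a double bond, and C3-N4 drops to a single bond. At the saddle point, the reacting atoms C6, C7, C3 and N4 form a ring of four atoms. The product is a cyanamide: N4 now bears the cyano group, the methyl group and C3, all through single bonds, while C3 keeps its hydrogen and the new carbon-carbon double bond ends at C7 with its two methyl groups. Barriers from the minimum at the reactant end of the path, in electronic energy, in the gas phase, on geometries optimised at B3LYP-D3(BJ)/def2-SVP. From M06-2X/def2-TZVP to ωB97M-V/def2-TZVP this step's barrier goes from 69.4 kcal/mol to 69.7 kcal/mol: by +0.3 kcal/mol. Of its class 282 steps are computed alike: for them that move has a median of -0.1 kcal/mol, and eight of ten lie between -0.8 kcal/mol and +1.0 kcal/mol: this step lies inside that span. Between M06-2X/def2-TZVP and ωB97M-V/def2-TZVP the class's median move is small, -0.1 kcal/mol: on a next step of this class computed alike it is the allowance that counts: 1.1 kcal/mol around the barrier at M06-2X/def2-TZVP with the median added, as in eight of ten or more of these steps. For this step too the sum came within the allowance: 69.3 kcal/mol, 0.4 kcal/mol from its barrier at ωB97M-V/def2-TZVP; taken as it is, the barrier at M06-2X/def2-TZVP misses that at ωB97M-V/def2-TZVP by 0.3 kcal/mol; this step is itself among the 282 steps counted.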